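Which groups sit on the reacting atoms of `C[C:1]#[N+:3][CH2-:7]` and `C[C@H](Cl)[CH:2]=[O:8]`? In the nitrile ylide, C1 carries a methyl group, and C7 is a methylene carbon with the formal negative charge. N3, between them, carries the formal positive charge. In the aldehyde, C2 is the carbonyl carbon, with one hydrogen and a neighbouring carbon that bears chlorine and a methyl group, and O8 is the carbonyl oxygen. The product side is `C[C@H](Cl)[C@@H:2]1[C:1](C)=[N:3][CH2:7][O:8]1`.

The step drawn here, read from left to right, is a 1,3-dipolar cycloaddition of a nitrile ylide to a carbonyl group.

Which bonds are new on the product side? C1-C2 forms, and C7-O8 forms. The product holds a five-membered ring with one oxygen and one nitrogen in it.

Which bonds are gone? No link between two atoms is drawn as broken. C2-O8 drops to a single bond, and the triple bond of the ylide appears as a carbon-nitrogen double bond in the ring.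

What has become of the reacting atoms? The product is drawn with no formal charges, and C2 is a new stereocentre with one defined configuration.

Energies, geometries and harmonic frequencies alike come from B3LYP-D3(BJ)/def2-SVP, gas phase; both reaction energies are taken between the separate, relaxed molecules of the two sides, the reactant side's energy being taken off the product side's; in this class two molecules become one.

The correction of this step is +6.0 kcal/mol: its reaction energy is -60.2 kcal/mol in electronic energy and -54.2 kcal/mol with zero-point energy.

Joining two molecules into one turns part of their free motion into vibrations; each vibration holds zero-point energy even at absolute zero, and the product side carries more of that energy.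

For the 22,029 computed steps of whatever class in which two molecules become one, the largest with 28 non-hydrogen atoms, +4.5 kcal/mol is the median correction, and from +3.4 kcal/mol to +5.6 kcal/mol lie four in five; where no class is known, add 4.5 kcal/mol to the electronic reaction energy and keep a margin of 1.1 kcal/mol. That margin comes from the classes counted, most of them cycloadditions, and holds less often outside them.

The 51 steps counted for this class have their median correction at +6.0 kcal/mol, and four in five of the corrections lie between +5.6 kcal/mol and +6.6 kcal/mol; the step told here stands inside that range.

With the class known, add 6.0 kcal/mol to a further step's electronic reaction energy to get the one with zero-point energy, with a margin of 0.6 kcal/mol, that range's farthest reach from its median; a margin here is on the correction alone, not on the reaction energy's own accuracy.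

Here the rule by the count of molecules yields -55.7 kcal/mol and the calculation -54.2 kcal/mol: a gap of 1.5 kcal/mol, outside that rule's margin of 1.1 kcal/mol.

The class's rule on this step: -60.2 kcal/mol plus 6.0 kcal/mol gives -54.2 kcal/mol, which is the computed value to the tenth; here the class's rule comes nearer.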